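`[CH:1]#[N+:6][CH2-:9].C[C:5](C)=[CH2:4]`

Look at the bonds before anything else. C1-C4 forms and C9-C5 forms, and these two new bonds join `C#[N+][CH2-]` to `C=C(C)C`. With labels the whole change reads `[CH:1]#[N+:6][CH2-:9].C[C:5](C)=[CH2:4]>>C[C:5]1(C)[CH2:9][N:6]=[CH:1][CH2:4]1`. What do you see in the partners as drawn? In `[CH:1]#[N+:6][CH2-:9]` the nitrogen N6 sits between two carbons, C1 with a formal triple bond to it and C9 as a methylene end with a formal negative charge, while N6 itself carries the formal positive charge. In `C[C:5](C)=[CH2:4]` the carbon C5 holds two methyl groups and C4 is a plain methylene end. Which end meets which? C1 goes to C4, and C9 goes to C5, the carbon with the two methyl groups. In the alkene, C4-C5 drops to a single bond, and in its partner, C1-N6 drops from a triple to a double bond. The product `CC1(C)CC=NC1` is a ring of five atoms, and both formal charges are gone from it.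

Now you need an energy, and an energy always comes with a convention. For what comes next, energies are given in electronic energy at B3LYP-D3(BJ)/def2-SVP in the gas phase, unless something else is named, and a barrier is counted from the separated molecules. How high is the saddle point there? At the level that found the geometries, the step has an 8.6 kcal/mol barrier in electronic energy above the separated molecules at B3LYP-D3(BJ)/def2-SVP in the gas phase. And where does the ring end up? The same calculation gives a reaction energy of -68.2 kcal/mol in electronic energy between the separate, relaxed molecules of the two sides at B3LYP-D3(BJ)/def2-SVP in the gas phase.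

Here is the question for today: what does the barrier come to when other levels are asked about the same structures? Nothing is optimised anew for them. Take the names in turn.

Begin with the two levels built on one functional. The one with the compact basis set yields an 8.7 kcal/mol barrier in electronic energy above the separated molecules at M06-2X/6-31G(d)//B3LYP-D3(BJ)/def2-SVP in the gas phase. What is the shift? You find that in electronic energy in the gas phase, the change from B3LYP-D3(BJ)/def2-SVP to M06-2X/6-31G(d)//B3LYP-D3(BJ)/def2-SVP moves the barrier, counted from the separated molecules, by 0.1 kcal/mol, which counts as about the same. With its other basis set the step shows a 9.9 kcal/mol barrier in electronic energy above the separated molecules at M06-2X/6-311+G(d,p)//B3LYP-D3(BJ)/def2-SVP in the gas phase. Set against the home value, in electronic energy in the gas phase, the change from B3LYP-D3(BJ)/def2-SVP to M06-2X/6-311+G(d,p)//B3LYP-D3(BJ)/def2-SVP raises the barrier, counted from the separated molecules, by 1.4 kcal/mol.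

Next in line is a level with another name, and it returns an 8.9 kcal/mol barrier in electronic energy above the separated molecules at PBE0-D3(BJ)/def2-TZVP//B3LYP-D3(BJ)/def2-SVP in the gas phase. As for its shift, in electronic energy in the gas phase, the change from B3LYP-D3(BJ)/def2-SVP to PBE0-D3(BJ)/def2-TZVP//B3LYP-D3(BJ)/def2-SVP moves the barrier, counted from the separated molecules, by 0.3 kcal/mol, which counts as about the same.

Two levels remain, again a pair that shares a functional. For the one of the pair taken up now, in electronic energy in the gas phase, the change from B3LYP-D3(BJ)/def2-SVP to ωB97X-D/def2-SVP//B3LYP-D3(BJ)/def2-SVP raises the barrier, counted from the separated molecules, by 2.4 kcal/mol. For its partner, in electronic energy in the gas phase, the change from B3LYP-D3(BJ)/def2-SVP to ωB97X-D/def2-TZVP//B3LYP-D3(BJ)/def2-SVP raises the barrier, counted from the separated molecules, by 4.1 kcal/mol.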